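`[CH2:3]=[CH:8][CH:7]=[O:4].C1CO[CH:1]=[CH:2]C1`

Start with the two drawings. The enol ether partner is the same in both reactions, `[CH:2]1=[CH:1]OCCC1`, a six-membered ring whose double bond C2-C1 has the ring oxygen attached at C1. The other partner is an enone with four reacting atoms in a row: the methylene end C3, then C8, then the carbonyl carbon C7, then the oxygen O4. In the formyl member it is `[CH2:3]=[CH:8][CH:7]=[O:4]`, in the trifluoroacetyl member `[CH2:3]=[CH:8][C:7](=[O:4])C(F)(F)F`. The group hanging on C8 is what changes, and within it the one difference is what C7 carries: a hydrogen or a trifluoromethyl group. C7 takes on no new partner; it stands next to O4, which does.

The labelled reaction of the formyl member is `[CH2:3]=[CH:8][CH:7]=[O:4].C1CO[CH:1]=[CH:2]C1>>C1CO[C@@H:1]2[O:4][CH:7]=[CH:8][CH2:3][C@@H:2]2C1`. Two new bonds close a ring: C3-C2 forms and O4-C1 forms. In the drawing C8-C7 rises to a double bond, and C3-C8, C7-O4 and C2-C1 each drop to a single bond. In both members the reacting atoms form a ring of six atoms at the transition state, and both are exo.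

What would one say with only these drawings in hand? The forecaster reasoned that the trifluoromethyl group would pull electron density out of the carbonyl and, by conjugation, away from C3. It reasoned that this would bring down the empty orbital of the enone, and that the enol ether should then attack over a lower barrier. The forecaster judged that the group would not get in the way of the incoming partner, so the electronic gain was expected to decide. It therefore expected the trifluoroacetyl member to have the lower barrier, with a clear gap between the two.

A word on conventions comes before any energy: unless something else is named, an energy here is an electronic energy at ωB97M-V/def2-TZVP on geometries from B3LYP-D3(BJ)/def2-SVP in the gas phase, and a barrier is counted from the separated molecules. On the order of the two members, the blind forecast that the trifluoroacetyl member would have the lower barrier holds: the barrier in electronic energy above the separated molecules at ωB97M-V/def2-TZVP//B3LYP-D3(BJ)/def2-SVP in the gas phase for the formyl member, 23.3 kcal/mol, is higher than that for the trifluoroacetyl member, 17.4 kcal/mol. As for its size, the blind forecast of 4.0 kcal/mol for the gap by which the trifluoroacetyl member would lie below the other, both barriers taken in electronic energy above the separated molecules at ωB97M-V/def2-TZVP//B3LYP-D3(BJ)/def2-SVP in the gas phase, came out 1.9 kcal/mol too small, which counts as a hit. Stated from one member to the other, the barrier in electronic energy above the separated molecules at ωB97M-V/def2-TZVP//B3LYP-D3(BJ)/def2-SVP in the gas phase of the trifluoroacetyl member lies 5.9 kcal/mol below that of the formyl member.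

Now to the two transition states, where bond orders are Wiberg bond orders in the IAO basis and charges are IAO charges, at B3LYP-D3(BJ)/def2-SVP. The changed group is nearest to O4, and the bond to ask about is O4-C1, set against C3-C2. In the optimised structures C3-C2 is further along than O4-C1 at the transition state of the formyl member, and at the transition state of the trifluoroacetyl member, O4-C1 is less advanced than C3-C2. On the position along the path, the transition state is early in both members. Going through the remaining descriptors, the two members are about the same in the mean share of their change in bond order that the two forming bonds have made, the charge on C3, the charge on O4, the charge on C2, the charge on C1 and the synchronicity, all at the transition state.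

Where does each step end? For the products, the reaction energy in electronic energy between the separate, relaxed molecules of the two sides at ωB97M-V/def2-TZVP//B3LYP-D3(BJ)/def2-SVP in the gas phase for the trifluoroacetyl member, -37.6 kcal/mol, is lower than that for the formyl member, -33.7 kcal/mol. The geometries come from a second method, and with its own energies the barrier in electronic energy above the separated molecules at B3LYP-D3(BJ)/def2-SVP in the gas phase for the formyl member, 16.8 kcal/mol, is higher than that for the trifluoroacetyl member, 10.8 kcal/mol.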